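The bonds to be made and broken can be read from the labels of this reaction: `C[CH:4](O)CC(N)[C:8](N)=[O:2]>>C[C:4]1(O)CC(N)[C:8]1(N)[OH:2]`. A class means here the same pattern of bonds that form, break or change their order, between the same elements; its members are steps of two public data sets, computed anew. Which bonds are they? Two bonds form, C4-C8 and O2-H4; one breaks, C4-H4; and C8-O2 drops to a single bond.

What is the reactant? It is an open chain with an alcohol at one end and a primary amide at the other. C4 is the alcohol carbon, and you find a methyl group, a hydroxyl group, H4 and a methylene group on it. That methylene group is joined to a carbon bearing an amino group and a hydrogen, and this carbon is joined in turn to C8. C8 is the amide carbon: it bears an amino group and is double-bonded to O2. How many carbons lie between C4 and C8? Two, the methylene carbon and the amino-bearing carbon, and the bonds of these two stay as drawn on both sides of the reaction. Where is H4 in all this? It stands on C4 in the reactant and on O2 in the product.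

What is new in the product? A four-membered carbon ring closes through C4, the methylene carbon, the amino-bearing carbon and C8. C4 now bears its methyl and hydroxyl groups and no hydrogen, and C8 bears its amino group and a new hydroxyl group. And at the saddle point? There the reacting atoms C4, H4, O2 and C8 form a ring of four atoms.

Gas phase, electronic energies, barriers from the minimum at the reactant end of the path; the geometries come from B3LYP-D3(BJ)/def2-SVP. -1.4 kcal/mol: by so much this step's barrier moves from M06-2X/def2-TZVP, 83.9 kcal/mol, to ωB97M-V/def2-TZVP, 82.5 kcal/mol. In its class, 95 steps computed alike, the same change comes to -0.4 kcal/mol in the median and to between -1.8 kcal/mol and +0.6 kcal/mol in eight of ten: this step lies inside that span. The class's median move, -0.4 kcal/mol, is small: what counts on a next step of this class computed alike is the allowance: the barrier at M06-2X/def2-TZVP with the median added came within 1.4 kcal/mol of the barrier at ωB97M-V/def2-TZVP in eight of ten or more of these steps. For this step too the sum came within the allowance: 83.5 kcal/mol, 1.0 kcal/mol from its barrier at ωB97M-V/def2-TZVP; without the median added the miss is 1.4 kcal/mol; this step is itself among the 95 steps counted.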